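Which bonds have to be made and broken to get from the left side to the right side of `O=[C:3]=[CH:9]F.C1CO[CH:6]=[CH:4]C1>>O=[C:3]1[C@H:9](F)[C@@H:6]2OCCC[C@H:4]12`?

As drawn, from left to right, this step is a [2+2] cycloaddition of a ketene with an alkene to a cyclobutanone. C9-C6 forms and C3-C4 forms, two new bonds between the two molecules. No bond breaks outright: C9-C3 drops to a single bond, and C4-C6 drops to a single bond.

Now look at what these atoms are. The molecule on the left is the ketene: C3 carries a doubly bonded oxygen, and C9 carries one hydrogen and one fluorine. Its partner is a six-membered ring of five carbons and one oxygen, with a double bond between C4 and C6. In that ring, C6 is bonded to the ring oxygen and C4 to a methylene group. The product has two rings that share the C4-C6 bond: the six-membered ring and a four-membered ring of C3, C9, C6 and C4. C3 is the carbonyl carbon of the four-membered ring. The C9-C6 link joins the fluorine-bearing carbon to the oxygen-bearing carbon, and the C3-C4 link joins the carbonyl carbon to the carbon next to the methylene group. C9, C6 and C4 are all drawn as stereocentres in the product.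

All energies are electronic energies in the gas phase; only the level of the energy changes: the geometries are those of B3LYP-D3(BJ)/def2-SVP; a reaction energy is the difference between the separate, relaxed molecules of the two sides. At B3LYP/def2-SVP this step's reaction energy is -30.9 kcal/mol; at B3LYP-D3(BJ)/def2-SVP it is -36.4 kcal/mol; the shift is -5.5 kcal/mol. Over 85 counted steps of this class, the median shift is -6.2 kcal/mol and eight of ten fall between -7.5 kcal/mol and -5.0 kcal/mol; among those counted, this step lies inside that span. For a further step in this class, its reaction energy at B3LYP/def2-SVP less 6.2 kcal/mol stands for the one at B3LYP-D3(BJ)/def2-SVP, usually to within 1.3 kcal/mol (how far the span above reaches from its median); the margin is on the shift between the two levels alone, not on how accurate either level is. This step by the rule: -30.9 kcal/mol less 6.2 kcal/mol comes to -37.1 kcal/mol, against -36.4 kcal/mol at B3LYP-D3(BJ)/def2-SVP, a gap of 0.7 kcal/mol, inside the margin.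

How often such an estimate holds was counted on some computed cases of the class; for further cases it may hold less often.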